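Which bonds have to be made and broken in the step `C[N-:8][N+:9]#[C:5]c1c(F)c(F)c(F)c(F)c1F.c1csc([CH:2]=[O:4])c1>>C[N:8]1[N:9]=[C:5](c2c(F)c(F)c(F)c(F)c2F)[O:4][C@H:2]1c1cccs1`, and what does the drawing place at each reacting atom? The step drawn here, read from left to right, is a 1,3-dipolar cycloaddition of a nitrile imine to a carbonyl group.

C5-O4 and N8-C2 have to be made, and these two bonds are new on the product side. No bond is drawn as gone outright; the bonds that give way are multiple bonds. O4-C2 drops to a single bond. C5-N9 drops from a triple to a double bond.

The left side consists of two molecules. In the nitrile imine, the atoms N8, N9 and C5 are linked in that order, with a negative formal charge drawn on N8 and a positive one on N9. N8 carries a methyl group. C5 carries a pentafluorophenyl ring, a benzene ring with fluorine on each of its five free positions. The partner is an aldehyde of thiophene. Its C2 is the aldehyde carbon, bearing one hydrogen and double bonded to O4, and it is joined to the thiophene ring at the ring carbon next to sulfur.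

The right side is one molecule, drawn with no formal charges. Its new ring has five atoms: N8, N9, C5, O4 and C2. C2 bears four different groups in the product, namely hydrogen, O4, N8 and the thiophene ring, and it is drawn as a stereocentre with one defined configuration.

Each reaction energy is taken between the separate, relaxed molecules of the two sides; the comparison is of electronic energies in the gas phase; the two levels differ in how the energy is computed, not in the structures: the geometries are those of B3LYP-D3(BJ)/def2-SVP.

At B3LYP-D3(BJ)/def2-SVP this step's reaction energy is -45.6 kcal/mol; at B3LYP-D3(BJ)/def2-TZVP it is -39.4 kcal/mol; that is a shift of +6.2 kcal/mol.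

Within the class, over 80 counted steps, the same change of level shifts the reaction energy by +6.3 kcal/mol in the median, by +5.3 kcal/mol to +7.9 kcal/mol in eight of ten; this step is not among those counted; it lies inside that span.

On a further step of the class, the class's rule gives that step's reaction energy at B3LYP-D3(BJ)/def2-TZVP as the one at B3LYP-D3(BJ)/def2-SVP plus 6.3 kcal/mol; 1.6 kcal/mol is the margin, that span's farthest reach from its median; such a margin covers the move from one level to the other and says nothing of the error left at the second.

For this step the rule yields -45.6 kcal/mol plus 6.3 kcal/mol, that is -39.3 kcal/mol, against -39.4 kcal/mol at B3LYP-D3(BJ)/def2-TZVP; the difference, 0.1 kcal/mol, is inside the margin; the rule aside, 6.2 kcal/mol separates the value at B3LYP-D3(BJ)/def2-SVP from the value at B3LYP-D3(BJ)/def2-TZVP. For steps of this kind the more reliable ωB97M-V/def2-TZVP puts the reaction energy about 13 kcal/mol lower than B3LYP-D3(BJ)/def2-TZVP does, which would make it about -52 kcal/mol for this step.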